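`C[CH-:8][NH+:9]=[CH2:6].O=[C:7](O)[CH3:5]`

Start with the bonds, class. Two bonds have to be made: C8-C7 forms and C6-C5 forms. One bond has to go: C5-C7 breaks. Write the whole change out and keep it in front of you: `C[CH-:8][NH+:9]=[CH2:6].O=[C:7](O)[CH3:5]>>C[CH:8]([C:7](=O)O)[NH:9][CH2:6][CH3:5]`.

Who are the two molecules? One is `C[CH-:8][NH+:9]=[CH2:6]`, a three-atom chain in which C8 carries a formal negative charge, N9 a formal positive charge, and C6 is a methylene end. The other is `O=[C:7](O)[CH3:5]`, where the methyl carbon C5 is bonded to the carboxyl carbon C7. Now follow the atoms into `C[CH:8]([C:7](=O)O)[NH:9][CH2:6][CH3:5]`. The carboxyl group sits on C8, the methyl group sits on C6, and N9 lies between them with both formal charges gone. You see what that means: the chain has slipped in between C5 and C7.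

How many atoms take part at the saddle point? Count them: C8, N9, C6, C5 and C7, a ring of five atoms at the transition state.

The geometries of the saddle point and of the minima on both sides come from B3LYP-D3(BJ)/def2-SVP. That leaves you with the questions of today. How high is the barrier for this step? What do the other levels give on the same set of structures? Which way does each one move the number?

A convention comes before any energy: the level is B3LYP-D3(BJ)/def2-SVP in the gas phase and the energies are given in electronic energy, unless something else is named; a barrier is counted from the separated molecules.

For the barriers, keeping the structures of the saddle point and of the minima on both sides as B3LYP-D3(BJ)/def2-SVP gave them, the barrier in electronic energy above the separated molecules in the gas phase is 36.1 kcal/mol at B3LYP-D3(BJ)/def2-SVP, 43.3 kcal/mol at B3LYP/def2-SVP, 37.3 kcal/mol at M06-2X/def2-TZVP and 36.2 kcal/mol at ωB97M-V/def2-TZVP.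

What does the dispersion term do by itself? The calculation gives a plain statement: at B3LYP-D3(BJ)/def2-SVP, in electronic energy, the D3(BJ) dispersion term lowers the barrier, counted from the separated molecules, by 7.2 kcal/mol.

Now come the shifts of the two remaining levels. The calculation finds that going from B3LYP-D3(BJ)/def2-SVP to M06-2X/def2-TZVP//B3LYP-D3(BJ)/def2-SVP, in electronic energy in the gas phase, raises the barrier, counted from the separated molecules, by 1.2 kcal/mol.

And then, going from B3LYP-D3(BJ)/def2-SVP to ωB97M-V/def2-TZVP//B3LYP-D3(BJ)/def2-SVP, in electronic energy in the gas phase, moves the barrier, counted from the separated molecules, by 0.1 kcal/mol, which counts as about the same.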